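On seeing `COC(=O)[c:1]1c(=O)o[cH:7][cH:2][cH:4]1.Cl[CH:8]=[CH2:3]>>COC(=O)[C@@:1]12C(=O)O[C@@H:7]([CH:2]=[CH:4]1)[C@H:8](Cl)[CH2:3]2`, the forecaster reasoned that the ring would be electron-poor because of its ester group and its lactone carbonyl. As drawn, from left to right, this step is a Diels-Alder reaction of a 2-pyrone with an alkene. Partner A is `COC(=O)[c:1]1[cH:4][cH:2][cH:7]oc1=O`, which bears C1, C2, C4 and C7, and partner B is `[CH2:3]=[CH:8]Cl`, which bears C3 and C8. The ring of partner A holds one oxygen atom, which sits between C7 and the lactone carbon. C1 bears the ester group and is joined to the lactone carbon and to C4; C4 is joined to C2, and C2 to C7, so C1, C4, C2 and C7 make an unbroken chain of four carbons. In partner B, C8 bears the chlorine and C3 is the methylene end. Two bonds form, C1-C3 and C7-C8, one at each end of that chain. C4-C2 rises to a double bond, while C1-C4, C2-C7 and C3-C8 each drop to a single bond. The lactone carbon and the ring oxygen remain in the product as a bridge between C1 and C7.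

The forecaster judged partner B to be nearly neutral and the electronic bias between the partners to be small. It expected the two new bonds to grow unequally. C7-C8 should be the more advanced, since the ring oxygen should raise the orbital coefficient at C7 (a mistaken premise, as this donor puts the larger HOMO coefficient at the far end, C1) and chlorine should make C8 the electrophilic end of partner B. The forecaster argued, mistakenly, that C7 would be the more nucleophilic end of the chain, when it is in fact the electrophilic end. C1-C3 was thought to trail because the ester group should obstruct C1, a carbon that would end up quaternary. The forecaster pictured a central transition state, with C7-C8 the shorter forming bond and C1-C3 the longer. With limited activation and no catalyst, the forecaster inferred a barrier of its own estimate above the complex of the two partners.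

The path runs in one stage, and the saddle point carries a single imaginary frequency of 535i cm-1. The optimised saddle point has C1-C3 at 2.22 Å at the transition state. The forecast of 2.45 Å for C1-C3 came out 0.23 Å too long. The path ends for this bond with C1-C3 at 1.56 Å at the product end of the path. At the other end of the chain, the structure has C7-C8 at 2.16 Å at the transition state. The forecast of 2.15 Å for C7-C8 came out 0.01 Å too short, which counts as a hit. This bond closes the path with C7-C8 at 1.54 Å at the product end of the path. Side by side, C7-C8 at the transition state, 2.16 Å, is shorter than C1-C3, 2.22 Å.

The charges are IAO charges and the bond orders are of Wiberg's kind, in the IAO basis, at B3LYP-D3(BJ)/def2-SVP. The saddle point carries a C1-C3 bond order of 0.38 at the transition state and a C7-C8 bond order of 0.40. C1-C3 has made 40% of its change in bond order, and C7-C8 has made 41% of its change in bond order. On average the two forming bonds stand at 40% of their change in bond order. At the transition state, C7-C8 and C1-C3 are about equally far along. On the place of the saddle point along the path, the blind forecast that the transition state would be central holds: the transition state is central. The ring of partner A shows a C4-C2 bond order of 1.53 at the transition state, a C1-C4 bond order of 1.30 and a C2-C7 bond order of 1.32. Partner B shows a C3-C8 bond order of 1.46. A further view comes from the vibration at the saddle point. Of the stretching of the two forming bonds in the imaginary mode, C7-C8 makes up 63%.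

Orbital levels come next. Partner A has the HOMO of partner A at -6.9 eV at B3LYP-D3(BJ)/def2-SVP and the LUMO of partner A at -2.5 eV at B3LYP-D3(BJ)/def2-SVP. Partner B has the HOMO of partner B at -7.1 eV at B3LYP-D3(BJ)/def2-SVP and the LUMO of partner B at -0.2 eV at B3LYP-D3(BJ)/def2-SVP. Across the two molecules, the gap from the HOMO of partner B to the LUMO of partner A at B3LYP-D3(BJ)/def2-SVP, 4.7 eV, is smaller than the gap from the HOMO of partner A to the LUMO of partner B at B3LYP-D3(BJ)/def2-SVP, 6.7 eV. Charge moves between them as well: partner B has given up 0.03 e of charge at the transition state, and partner A has taken up 0.03 e of charge at the transition state.

Energies now enter, and unless something else is named, barriers are counted from the complex of the two partners and given in electronic energy with zero-point energy, in the gas phase, at ωB97M-V/def2-TZVP//B3LYP-D3(BJ)/def2-SVP. Reaching the saddle-point shape has a price in both molecules, and the electronic distortion energy of partner A at B3LYP-D3(BJ)/def2-SVP in the gas phase, 22.8 kcal/mol, is larger than that of partner B, 12.4 kcal/mol. Against this stands an electronic interaction energy of -17.4 kcal/mol between the two distorted partners at the transition state at B3LYP-D3(BJ)/def2-SVP in the gas phase. The 22.8 kcal/mol of electronic energy to distort partner A, the 12.4 kcal/mol of electronic energy to distort partner B and the electronic interaction energy of -17.4 kcal/mol between them add up to the barrier of 17.8 kcal/mol in electronic energy above the separated molecules at B3LYP-D3(BJ)/def2-SVP in the gas phase. For the step as a whole, the calculation gives a -21.7 kcal/mol reaction energy between the minima at the two ends of the path, in electronic energy with zero-point energy at ωB97M-V/def2-TZVP//B3LYP-D3(BJ)/def2-SVP in the gas phase. The climb itself comes out as a 28.8 kcal/mol barrier above the complex of the two partners, in electronic energy with zero-point energy at ωB97M-V/def2-TZVP//B3LYP-D3(BJ)/def2-SVP in the gas phase. The blind forecast of 25.5 kcal/mol for the barrier in electronic energy with zero-point energy above the complex of the two partners at ωB97M-V/def2-TZVP//B3LYP-D3(BJ)/def2-SVP in the gas phase came out 3.3 kcal/mol too low.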